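`C/[N:5]=[C:1](\C)[O:8][C:9](=O)c1ccccc1Cl`

N5-C9 is the bond that forms and O8-C9 is the bond that breaks, in the reaction `C/[N:5]=[C:1](\C)[O:8][C:9](=O)c1ccccc1Cl>>C[N:5]([C:1](C)=[O:8])[C:9](=O)c1ccccc1Cl`. As drawn, from left to right, this step is a Mumm rearrangement. The reactant is one molecule with no formal charge on any atom. At its centre stands C1, which carries a methyl group, a double bond to N5 and a single bond to O8. N5 has one further substituent, a methyl group, and no hydrogen. As drawn, the double bond between C1 and N5 has the two methyl groups on the same side, which places O8 across from the methyl group of N5. O8 links C1 to C9, and C9 is the carbon of a carbonyl group whose other substituent is a six-membered benzene ring. That ring carries a chlorine atom on the carbon adjacent to the one bonded to C9. The carbonyl oxygen on C9 has no label and stands unchanged on both sides of the arrow, as do the ring and its chlorine. In this one step, four bonds among four atoms change. N5-C9 forms and O8-C9 breaks, so C9 passes from O8 to N5, two atoms that are both attached to C1. C1-O8 rises to a double bond and C1-N5 drops to a single bond. New in the product is a nitrogen bearing three carbons: N5 now holds its methyl group, C1 and C9, and C1 is now a carbonyl carbon with O8 as its oxygen. Gas phase, electronic energies, barriers from the reactant at its lowest located minimum; the geometries come from B3LYP-D3(BJ)/def2-SVP. 17.3 kcal/mol at B3LYP-D3(BJ)/def2-SVP, 18.3 kcal/mol at ωB97M-V/def2-TZVP: this step's barrier moves by +1.0 kcal/mol between the two. Eight of ten of the 52 steps of its class computed alike show a move between +0.8 kcal/mol and +2.8 kcal/mol, with a median of +1.9 kcal/mol: this step lies inside that span. In eight of ten or more of these steps the class's median, added to the barrier at B3LYP-D3(BJ)/def2-SVP, gave the barrier at ωB97M-V/def2-TZVP to within 1.1 kcal/mol: on a next step of the class computed alike allow for that much. This step's own sum, 19.2 kcal/mol, misses its barrier at ωB97M-V/def2-TZVP by 0.9 kcal/mol: within the allowance; with nothing added the two barriers lie 1.0 kcal/mol apart; this step is itself among the 52 steps counted.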